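Bonds to make and break, read off `CO[C:6](=O)[CH-:3][N+:1](C)(C)[CH2:4][C:8](C)=[CH2:7]>>CO[C:6](=O)[C@H:3]([CH2:7][C:8](C)=[CH2:4])[N:1](C)C`: C7-C3 forms and C4-N1 breaks. As drawn, from left to right, this step is a [2,3]-sigmatropic rearrangement of an allylic sulfonium or ammonium ylide. Reactant: one molecule that carries both formal charges on neighbouring atoms. N1 has the positive charge and C3 the negative one. N1 has four carbon neighbours: C3, C4 and two methyl groups. C3 carries one hydrogen, and its other neighbour is C6, the carbonyl carbon of a methyl ester. C4 is a methylene that links N1 to the alkene carbon C8. C8 carries a methyl group and a double bond to C7, a terminal methylene. The chain of reacting atoms runs from C3 through N1, C4 and C8 to C7, and its two ends, C3 and C7, are the atoms that get joined. The alkene shifts along that chain: C7-C8 drops to a single bond and C8-C4 rises to a double bond. The methyl group on C8, the ester group and the two methyl groups on N1 stay as drawn. What is new in the product is the C7-C3 bond and the C8-C4 double bond, with C4 now the terminal methylene. C3 now bears hydrogen, the ester group, N1 and C7, and it is drawn as a stereocentre with a defined configuration. N1 is a neutral amine nitrogen with two methyl groups and C3 as its neighbours, and both formal charges are gone. Gas phase, electronic energies, barriers from the reactant at its lowest located minimum; the geometries come from B3LYP-D3(BJ)/def2-SVP. This step's barrier is 7.5 kcal/mol at B3LYP-D3(BJ)/def2-SVP and 7.1 kcal/mol at B3LYP-D3(BJ)/def2-TZVP: it moves by -0.4 kcal/mol. The 31 steps of its class computed alike show +1.7 kcal/mol in the median for that change, eight of ten between -0.1 kcal/mol and +2.3 kcal/mol: this step lies under the lower end of that span. What to allow for on a next step of this class computed alike: 1.8 kcal/mol around the barrier at B3LYP-D3(BJ)/def2-SVP with the class's median added, as in eight of ten or more of these steps. For this step the sum did not come within the allowance: 9.2 kcal/mol, 2.1 kcal/mol from its barrier at B3LYP-D3(BJ)/def2-TZVP; without the median added the miss is 0.4 kcal/mol; this step is one of the 31 steps counted. On the same geometries the more reliable ωB97M-V/def2-TZVP gives this step a barrier of 15.6 kcal/mol.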